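Begin with the drawing: `O=C1CC[N+:5](=[CH2:8])[N-:2]1.CCOC[C:1]#[CH:7]>>CCOC[C:1]1=[CH:7][CH2:8][N:5]2CCC(=O)[N:2]21`. C8 is a bare methylene end, double-bonded to N5, and N5 carries the positive charge. N2 carries the negative charge and stands next to the ring carbonyl. C7 is the terminal alkyne carbon with its hydrogen, while C1 carries a methylene group bearing an ethoxy group. Which bonds must change? C8-C7 forms and N2-C1 forms. C8-N5 drops to a single bond, and the triple bond C7-C1 is drawn double in the product. The product holds two fused five-membered rings.

As drawn, from left to right, this step is a 1,3-dipolar cycloaddition of an azomethine imine to an alkyne.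

What could be foreseen from the structures alone? The forecaster reasoned that the bare methylene end would keep the dipole reactive. The forecaster thought that pulling N2 out of conjugation with the carbonyl would cost energy. The forecaster assumed that nothing would activate the alkyne. The forecaster reasoned that trading pi bonds for two new sigma bonds and an alkene would release energy.

Any barrier needs its terms fixed first: the level is ωB97M-V/def2-TZVP//B3LYP-D3(BJ)/def2-SVP in the gas phase, the energies are given in electronic energy and a barrier is counted from the separated molecules, unless something else is named. How high is the saddle point? The calculation gives a barrier of 8.8 kcal/mol at ωB97M-V/def2-TZVP//B3LYP-D3(BJ)/def2-SVP in the gas phase, in electronic energy, above the separated molecules.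

The blind forecast of 15.0 kcal/mol for the barrier in electronic energy above the separated molecules at ωB97M-V/def2-TZVP//B3LYP-D3(BJ)/def2-SVP in the gas phase turned out 6.2 kcal/mol too high.

Is that the only quantity worth quoting? Zero-point energy is the vibrational energy that a molecule keeps even at absolute zero. With that term, the saddle point stands at a barrier of 10.3 kcal/mol at ωB97M-V/def2-TZVP//B3LYP-D3(BJ)/def2-SVP in the gas phase, in electronic energy with zero-point energy, above the separated molecules. Enthalpy comes next, with a barrier of 9.6 kcal/mol at ωB97M-V/def2-TZVP//B3LYP-D3(BJ)/def2-SVP in the gas phase, in enthalpy, above the separated molecules. Free energy brings a barrier of 23.7 kcal/mol at ωB97M-V/def2-TZVP//B3LYP-D3(BJ)/def2-SVP in the gas phase, in free energy (harmonic, 1 atm), above the separated molecules. What of the low modes? Their treatment yields a barrier of 24.1 kcal/mol at ωB97M-V/def2-TZVP//B3LYP-D3(BJ)/def2-SVP in the gas phase, in free energy (low modes after Grimme, 1 atm), above the separated molecules. And the standard state? Here the harmonic treatment has a barrier of 21.8 kcal/mol at ωB97M-V/def2-TZVP//B3LYP-D3(BJ)/def2-SVP in the gas phase, in free energy (harmonic, 1 M), above the separated molecules. Both choices applied at once leave a barrier of 22.2 kcal/mol at ωB97M-V/def2-TZVP//B3LYP-D3(BJ)/def2-SVP in the gas phase, in free energy (low modes after Grimme, 1 M), above the separated molecules.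

Does the method matter, on unchanged geometries? With the saddle point and the minima on both sides kept as optimised at B3LYP-D3(BJ)/def2-SVP, the barrier in electronic energy above the separated molecules in the gas phase comes to 3.0 kcal/mol at B3LYP-D3(BJ)/def2-SVP, 8.3 kcal/mol at B3LYP-D3(BJ)/def2-TZVP, 5.4 kcal/mol at ωB97X-D/def2-SVP and 8.8 kcal/mol at ωB97M-V/def2-TZVP. Two of these steps can be stated on their own. Going from B3LYP-D3(BJ)/def2-SVP to B3LYP-D3(BJ)/def2-TZVP//B3LYP-D3(BJ)/def2-SVP, in electronic energy in the gas phase, raises the barrier, counted from the separated molecules, by 5.3 kcal/mol. Going from B3LYP-D3(BJ)/def2-SVP to ωB97X-D/def2-SVP//B3LYP-D3(BJ)/def2-SVP, in electronic energy in the gas phase, raises the barrier, counted from the separated molecules, by 2.4 kcal/mol.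

What remains to ask about a surrounding medium? At B3LYP-D3(BJ)/def2-SVP, in electronic energy, a conductor-like polarizable continuum model of acetonitrile in place of the gas phase raises the barrier, counted from the separated molecules, by 5.3 kcal/mol. At B3LYP-D3(BJ)/def2-SVP, in electronic energy, the SMD (solvation model based on density) continuum model of acetonitrile in place of the gas phase raises the barrier, counted from the separated molecules, by 4.7 kcal/mol. At B3LYP-D3(BJ)/def2-SVP, in electronic energy, a conductor-like polarizable continuum model of toluene in place of the gas phase raises the barrier, counted from the separated molecules, by 2.8 kcal/mol. At B3LYP-D3(BJ)/def2-SVP, in electronic energy, the SMD (solvation model based on density) continuum model of toluene in place of the gas phase raises the barrier, counted from the separated molecules, by 2.5 kcal/mol.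

Where does the step lead? The path closes with a -52.4 kcal/mol reaction energy at ωB97M-V/def2-TZVP//B3LYP-D3(BJ)/def2-SVP in the gas phase, in electronic energy, between the minima at the two ends of the path. A second figure is a -53.8 kcal/mol reaction energy at B3LYP-D3(BJ)/def2-SVP in the gas phase, in electronic energy, between the minima at the two ends of the path. A third is a -60.8 kcal/mol reaction energy at ωB97M-V/def2-TZVP//B3LYP-D3(BJ)/def2-SVP in the gas phase, in electronic energy, between the separate, relaxed molecules of the two sides.

The blind forecast of -52.0 kcal/mol for the reaction energy in electronic energy between the separate, relaxed molecules of the two sides at ωB97M-V/def2-TZVP//B3LYP-D3(BJ)/def2-SVP in the gas phase turned out 8.8 kcal/mol too high.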